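At the reactant end of the path stands a three-membered ring of carbon atoms, and the step to be followed is `C[C:7]1(C)[CH2:8][CH:9]1[C:6](=O)ON>>C[C:7](C)=[CH:9][CH2:8][C:6](=O)ON`. In the reactant, C7, C8 and C9 form the ring. C7 carries two methyl groups, C8 is a methylene group with no substituent, and C9 bears one hydrogen and the carbonyl carbon C6. C6 holds the carbonyl oxygen and a second oxygen, which is joined to the amino group. The drawn product has no ring. C7, still with its two methyl groups, is doubly bonded to C9; C9 is bonded to C8; and C8 now bears C6. The carbonyl carbon has therefore changed its neighbour, from C9 to the former ring methylene C8, and the ring has opened between C7 and C8.

Setting the two sides against each other gives the list of changes: C8-C6 forms, C7-C8 breaks, C9-C6 breaks, and C7-C9 rises to a double bond. That makes one bond formed and two broken, with the bond between C8 and C9 present on both sides. At the transition state the reacting atoms form a ring of four atoms. The drawing leaves open how these changes are spaced along the path and what they cost.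

For what follows, barriers are counted from the minimum at the reactant end of the path; unless something else is named they are given in electronic energy, in the gas phase, at B3LYP-D3(BJ)/def2-SVP. For the bonds, the charges are IAO charges and the bond orders are of Wiberg's kind, in the IAO basis. C7-C8 and C8-C6 share the atom C8, and C9-C6 stands on C9. Looking at the bonds at C8 and C9, 27% into the stretch of the path in which the bonds change, the electronic energy at B3LYP-D3(BJ)/def2-SVP in the gas phase stands at 68.6 kcal/mol above the minimum at the reactant end of the path; C8-C6 is 1.76 Å long (bond order 0.44), C7-C8 is 1.75 Å long (0.77), C9-C6 is 1.50 Å long (0.94).

Where does the transition state lie? The transition state lies at 60% of the stretch of the path in which the bonds change. How high does it stand? The calculation finds an 84.3 kcal/mol barrier in electronic energy above the minimum at the reactant end of the path at B3LYP-D3(BJ)/def2-SVP in the gas phase. Right beside it stands an 82.3 kcal/mol barrier in electronic energy above the minimum at the reactant end of the path at ωB97M-V/def2-TZVP//B3LYP-D3(BJ)/def2-SVP in the gas phase. How far have the bond changes come at that saddle point? Judged by how far the bond changes have come at the transition state, 63% on average (under 40% early, over 60% late), the transition state is late; the per cent of the stretch says where it lies on the way, which is another measure.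

Do C8-C6 and C9-C6 change together, or one after the other? Along the path C9-C6 lags behind C8-C6. In the calculation, C8-C6 reaches half of its change at 30% of the stretch of the path in which the bonds change, and C9-C6 reaches half of its change at 69% of that stretch. Along the path the bonds change in one stage.

The two bonds that break are the ones to read next. Turning to C7-C8 and C9-C6, 96% into the stretch of the path in which the bonds change, the electronic energy at B3LYP-D3(BJ)/def2-SVP in the gas phase stands at 61.7 kcal/mol above the minimum at the reactant end of the path; C8-C6 is 1.44 Å long (bond order 1.01), C7-C8 is 2.29 Å long (0.06), C9-C6 is 2.01 Å long (0.20). The point at 96% of that stretch is not the path's end: its energy stands 66.0 kcal/mol above the minimum at the product end of the path. The step as a whole has a reaction energy of -4.3 kcal/mol in electronic energy between the minima at the two ends of the path at B3LYP-D3(BJ)/def2-SVP in the gas phase.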